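`C/[N:1]=[N+:5](\C)[N-:4]C(=O)C(F)(F)F.CO/[CH:8]=[CH:2]/C>>CO[C@@H:8]1[N:1](C)[N:5](C)[N:4](C(=O)C(F)(F)F)[C@H:2]1C`

`C/[N:1]=[N+:5](\C)[N-:4]C(=O)C(F)(F)F.C/[CH:2]=[CH:8]/OC(F)(F)F>>C[N:1]1[N:5](C)[N:4](C(=O)C(F)(F)F)[C@H:2](C)[C@H:8]1OC(F)(F)F`

Taken from left to right as drawn, the one reaction is a 1,3-dipolar cycloaddition of an azimine to an alkene and so is the other.

Both members start from one and the same azimine on the left-hand side: a chain of three nitrogen atoms, N1, N5 and N4, with a double bond N1-N5. N1 bears a methyl group, the middle atom N5 bears a methyl group and a formal positive charge, and N4 bears a trifluoroacetyl group and a formal negative charge. The other molecule on the left-hand side of each member is an alkene with the double bond C8-C2, and C2 bears a methyl group. The right-hand side of each member is one molecule, a saturated five-membered ring of N1, N5, N4, C2 and C8, which carries no formal charge. Two bonds form, N1-C8 and N4-C2. N1-N5 drops to a single bond, and C8-C2 drops to a single bond; as drawn, no pair of atoms bonded on the left-hand side is separated on the right-hand side. The one group that is changed stands on C8: a methoxy group in the methoxy member, a trifluoromethoxy group in the trifluoromethoxy member. On each side it is joined through its oxygen directly to C8, an atom whose bonds change: on the left-hand side C8 is an alkene carbon, on the right-hand side a ring carbon bonded to N1 and C2. In the trifluoromethoxy member the three fluorine atoms stand on the group's carbon, with that carbon and the oxygen between them and C8.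

Both reaction energies are defined alike: the difference between the separate, relaxed molecules of the two sides, with the left-hand side subtracted; neither the kind of energy nor the level changes: each number is an electronic reaction energy at B3LYP-D3(BJ)/def2-SVP; which member has the lower, that is the more negative, reaction energy is said only for differences above 1.0 kcal/mol; structures are not part of the comparison: reactants and products are the gas-phase ones in both media.

For the reaction energy in the gas phase the calculation returns -45.6 kcal/mol for the methoxy member and -50.2 kcal/mol for the trifluoromethoxy member; the trifluoromethoxy member's reaction energy is the lower of the two, by 4.6 kcal/mol.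

Taken in a conductor-like polarizable continuum model of toluene, the reaction energy is -41.4 kcal/mol in the methoxy member's case and -46.3 kcal/mol in the trifluoromethoxy member's: a difference of 4.9 kcal/mol, and the trifluoromethoxy member lies lower.

Subtracting the methoxy member's reaction energy from the trifluoromethoxy member's gives the energy of a formal exchange: the trifluoromethoxy member's reaction forwards, the methoxy member's backwards.

The step from the gas phase to the conductor-like model of toluene changes the reaction energy of the methoxy member by +4.2 kcal/mol and that of the trifluoromethoxy member by +3.9 kcal/mol; the difference between the two changes by 0.3 kcal/mol, from -4.6 kcal/mol to -4.9 kcal/mol.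

For this class the count runs over 289 pairs, which draw on 214 reactions: the median sizes are 3.3 kcal/mol for the shift of a reaction energy and 0.5 kcal/mol for the change of a difference; in eight pairs out of ten the change stays at 0.9 kcal/mol or less; 224 pairs can be ranked in the gas phase, and in the conductor-like model of toluene the ranking is unchanged in 207, reversed in none and lost, as too close, in 17; this pair was itself counted.

For a pair of the class that was not counted, carry the difference in the gas phase over unchanged; eight times out of ten the difference in the conductor-like model of toluene lies within 0.9 kcal/mol of that; of the 224 ranked pairs the ranking survives in 207; the 0.5 kcal/mol of a difference compares with 3.3 kcal/mol for a reaction energy on its own: at least double; the accuracy of the continuum model is not what these counts test.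

This pair's own difference changes by 0.3 kcal/mol between the two settings, within the rule's 0.9 kcal/mol; in the gas phase as in the conductor-like model of toluene, the lower reaction energy belongs to the trifluoromethoxy member.

How often such an estimate holds was counted on some computed cases of the class; for further cases it may hold less often.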